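`C[C:4]1=[CH:3]CC[CH:2]=[CH:7]1.FC(F)[CH:8]=[O:9]`

What happens to this cycloaddition when the group on the aldehyde carbon C8 is changed from propyl to difluoromethyl?

Let us begin with what the drawing tells us. The difluoromethyl member runs as `C[C:4]1=[CH:3]CC[CH:2]=[CH:7]1.FC(F)[CH:8]=[O:9]>>C[C:4]1=[CH:7][C@H:2]2CC[C@@H:3]1[C@@H:8](C(F)F)[O:9]2`. The diene `C[C:4]1=[CH:3]CC[CH:2]=[CH:7]1` has its double bonds at C3-C4 and C2-C7. C4 carries a methyl group and stands next to C3, while C3 and C2 are the two ends of the diene, linked through two ring methylene groups. The aldehyde `[O:9]=[CH:8]C(F)F` brings C8 and O9, joined by a double bond, and C8 bears the difluoromethyl group. In the other member the diene is unchanged, and the aldehyde is `CCC[CH:8]=[O:9]`, with a propyl group on C8. Two bonds form, C3-C8 and C2-O9, and C4-C7 rises to a double bond, while C3-C4, C2-C7 and C8-O9 drop to single bonds. The one change therefore sits directly on C8, an atom that gains a bond.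

From these structures alone, what might one think? The forecaster reasoned that the two fluorines would pull density out of the carbonyl and make C8 more electrophilic. The propyl group should do the opposite and mildly donate density into the carbonyl. The forecaster concluded that the difluoromethyl member would have the lower barrier, and it estimated how wide the gap would be.

Here the level is ωB97M-V/def2-TZVP//B3LYP-D3(BJ)/def2-SVP in the gas phase, energies are told in electronic energy and a barrier is measured from the separated molecules, save where something else is named. The blind forecast that the difluoromethyl member would have the lower barrier holds: the barrier in electronic energy above the separated molecules at ωB97M-V/def2-TZVP//B3LYP-D3(BJ)/def2-SVP in the gas phase for the difluoromethyl member, 14.9 kcal/mol, is lower than that for the propyl member, 23.2 kcal/mol. In the calculation, the barrier in electronic energy above the separated molecules at ωB97M-V/def2-TZVP//B3LYP-D3(BJ)/def2-SVP in the gas phase of the propyl member lies 8.3 kcal/mol above that of the difluoromethyl member. On the size of that gap, the blind forecast of 5.0 kcal/mol for the gap by which the difluoromethyl member would lie below the other, both barriers taken in electronic energy above the separated molecules at ωB97M-V/def2-TZVP//B3LYP-D3(BJ)/def2-SVP in the gas phase, came out 3.3 kcal/mol too small.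

Now look at each transition state. The changed group stands on C8, and the new bond at that atom is C3-C8. Its partner is C2-O9, at the oxygen end. By bond order is meant the Wiberg bond order in the IAO basis, by charge the IAO charge, at B3LYP-D3(BJ)/def2-SVP. In the optimised structures, the two members are about the same in the C3-C8 distance, the charge on C3, the charge on C2 and the charge on O9, all at the transition state. Turning to the oxygen end, C2-O9 at the transition state of the propyl member, 2.08 Å, is shorter than that bond at the transition state of the difluoromethyl member, 2.16 Å. At the transition state of the difluoromethyl member, C3-C8 is further along than C2-O9. Placed along the path, the transition state of the difluoromethyl member is early, and the transition state of the propyl member is central. Back at the atom that carries the change, the charge on C8 at the transition state of the difluoromethyl member, 0.13 e, is more negative than that at the transition state of the propyl member, 0.17 e.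

The step then ends at the products, and the reaction energy in electronic energy between the separate, relaxed molecules of the two sides at ωB97M-V/def2-TZVP//B3LYP-D3(BJ)/def2-SVP in the gas phase for the difluoromethyl member, -29.5 kcal/mol, is lower than that for the propyl member, -21.1 kcal/mol. The two barriers have a second reading as well, and the barrier in electronic energy above the separated molecules at B3LYP-D3(BJ)/def2-SVP in the gas phase for the difluoromethyl member, 8.5 kcal/mol, is lower than that for the propyl member, 18.4 kcal/mol.

Does the barrier go along with the C2-O9 distance at the transition state in this pair?

In this pair the lower barrier in electronic energy above the separated molecules at ωB97M-V/def2-TZVP//B3LYP-D3(BJ)/def2-SVP in the gas phase goes with the longer C2-O9 distance at the transition state.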